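`C[S@:8](=[O:7])[C:4]1(C2CC2)CC[CH2:2]1`

Start at C4 of the cyclobutane ring: it carries a cyclopropyl group and a sulfur, S8, and it has no hydrogen. That sulfur bears a methyl group and a double-bonded oxygen, O7. Next door in the ring stands C2, a methylene carbon, and H2 is one of its two hydrogens. The reaction as drawn is `C[S@:8](=[O:7])[C:4]1(C2CC2)CC[CH2:2]1>>C[S:8][OH:7].C1CC1[C:4]1=[CH:2]CC1`. As drawn, from left to right, this step is a sulfoxide syn elimination. The starting material `C[S@:8](=[O:7])[C:4]1(C2CC2)CC[CH2:2]1` is one molecule, and two come out of it. The C4-S8 bond breaks, which takes the sulfur group off the ring. The H2-C2 bond breaks as well, and H2 passes to O7, where the H2-O7 bond forms. C2-C4 rises to a double bond. One product, `[CH:2]1=[C:4](C2CC2)CC1`, is a cyclobutene: C4 now bears the cyclopropyl group on the new double bond, and C2 bears one hydrogen. The other, `C[S:8][OH:7]`, is a sulfenic acid: S8 now holds the methyl group and a single-bonded O7 carrying the former H2. On geometries from B3LYP-D3(BJ)/def2-SVP throughout: electronic energies in the gas phase, with barriers from the reactant at its lowest located minimum. Between B3LYP-D3(BJ)/def2-SVP and ωB97M-V/def2-TZVP this step's barrier moves by +13.4 kcal/mol: from 26.0 kcal/mol to 39.4 kcal/mol. Computed alike, 121 steps of its class show a median move of +12.1 kcal/mol; eight of ten are found in the span from +10.0 kcal/mol to +14.5 kcal/mol: this step lies inside that span. The barrier at ωB97M-V/def2-TZVP of a next step computed alike is estimated by its barrier at B3LYP-D3(BJ)/def2-SVP with the class's median added, give or take 2.4 kcal/mol: of the steps counted, eight of ten or more bear that out. Left as it stands, this step's 26.0 kcal/mol at B3LYP-D3(BJ)/def2-SVP lies 13.4 kcal/mol from its barrier at ωB97M-V/def2-TZVP; with the median added the sum reads 38.1 kcal/mol and misses by 1.3 kcal/mol: within the allowance. This step does not belong to the 121 steps counted.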